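`C[C:1]1=[CH:6][CH:8]=[CH:3]C1.FC(F)(F)[CH:7]=[O:2]>>C[C@@:1]12C[C@@H:3]([CH:8]=[CH:6]1)[O:2][C@@H:7]2C(F)(F)F`

`Cl[C:1]1=[CH:6][CH:8]=[CH:3]C1.FC(F)(F)[CH:7]=[O:2]>>FC(F)(F)[C@@H:7]1[C@:1]2(Cl)C[C@@H:3]([CH:8]=[CH:6]2)[O:2]1`

Read from left to right, both reactions drawn here are of one class: each is a hetero-Diels-Alder reaction of a diene with a heterodienophile.

The methyl member and the chloro member differ at one position: C1 of the diene carries a methyl group in the methyl member and a chloro group in the chloro member. Each diene is a substituted cyclopentadiene, a five-membered ring with double bonds at C1-C6 and C8-C3, linked through C6-C8, and an unlabelled methylene carbon that closes the ring between C3 and C1. The partner in both reactions is trifluoroacetaldehyde, in which C7 carries a trifluoromethyl group and a double bond to O2. In both reactions two bonds form, C1-C7 and C3-O2, and no bond breaks. C7-O2, C1-C6 and C8-C3 each drop to a single bond, and C6-C8 rises to a double bond. The changed group stands directly on a reacting atom: C1 gains the new bond to C7, while C3, the other diene atom that gains a bond, carries hydrogen. Each product is a bicyclic ether: the methylene carbon bridges C1 and C3 across the six-membered ring of C1, C6, C8, C3, O2 and C7, and the changed group stays on C1, beside the trifluoromethyl-bearing C7.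

A gap is called only where it is larger than 1.0 kcal/mol; the numbers compared are electronic energies at B3LYP-D3(BJ)/def2-SVP; one set of geometries, from the gas phase, serves both media; a barrier means, for both members, the height above the separated molecules. Each member's transition state is the exo one; the endo paths are not compared here. The barriers in the gas phase are 8.6 kcal/mol for the methyl member and 11.1 kcal/mol for the chloro member: the methyl member has the lower one, by 2.5 kcal/mol. In a conductor-like polarizable continuum model of acetonitrile, the methyl member has a barrier of 8.3 kcal/mol and the chloro member one of 10.6 kcal/mol: the methyl member has the lower one, by 2.3 kcal/mol. With the change of medium the methyl member's barrier moves by -0.3 kcal/mol and the chloro member's by -0.5 kcal/mol; with its sign, as the chloro member's barrier less the methyl member's, the gap reads +2.5 kcal/mol and then +2.3 kcal/mol: a move of 0.2 kcal/mol. With 501 pairs of 513 reactions of this class counted, 0.9 kcal/mol is the median size of a barrier's move and 0.6 kcal/mol that of a gap's; eight of ten gaps move by 1.3 kcal/mol or less; among the 350 pairs with a called gap in the gas phase the order is the same in the conductor-like model of acetonitrile for 322, the other way round for none and too close to call for 28; this pair is among those counted. Turning to a further pair of the class, carry the gap over from the gas phase to the conductor-like model of acetonitrile unchanged and allow 1.3 kcal/mol, which covers eight cases of ten; a single barrier moves further, though by less than twice as much: 0.9 kcal/mol in the median against 0.6 kcal/mol; what is counted is how the change of medium carries through a pair, not the error of the continuum model. Here the gap moves by 0.2 kcal/mol and so lies within the 1.3 kcal/mol that eight of ten keep; and the order stands: the lower barrier is the methyl member's in the gas phase and in the conductor-like model of acetonitrile.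

How often such an estimate holds was counted on some computed cases of the class; for further cases it may hold less often.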